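The starting structure, `C[Si](C)(C)[C:6]1=[CH:2][C:5](=O)[C@@H:1]1C#N`, is a four-membered ring. Its ring atoms are C1, C2, C5 and C6. C6 bears the trimethylsilyl group and is drawn doubly bonded to C2, which carries one hydrogen. C5 is the carbonyl carbon. C1 bears the cyano group and a hydrogen, and it is bonded to both C5 and C6. The silyl-bearing carbon and the cyano-bearing carbon are neighbours in the ring, and the cyano-bearing carbon is also a neighbour of the carbonyl carbon. The second path is drawn from `C[Si](C)(C)[C:6]1=[CH:2][C:5](=O)[C@H:1]1C#N`, the same ring with the opposite configuration at C1. The two drawings are mirror images, and either enantiomer can take either path.

What happens to the ring? The bond that breaks is C5-C1, and the ring opens there. C5-C2 rises to a double bond, which leaves C5 as the middle carbon of a ketene end. C6-C1 rises to a double bond, and C2-C6 drops to a single bond.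

Where, then, do the two paths part? The bonds that change are the same on both, and the difference lies in where the cyano group ends up on the C6-C1 double bond of the product. The E-alkene path runs `C[Si](C)(C)[C:6]1=[CH:2][C:5](=O)[C@@H:1]1C#N>>C[Si](C)(C)/[C:6]([CH:2]=[C:5]=O)=[CH:1]/C#N` and puts the cyano group across that double bond from the trimethylsilyl group, on the side of the C2 arm. The Z-alkene path runs `C[Si](C)(C)[C:6]1=[CH:2][C:5](=O)[C@H:1]1C#N>>C[Si](C)(C)/[C:6]([CH:2]=[C:5]=O)=[CH:1]\C#N` and puts the cyano group on the side of the trimethylsilyl group.

Which of the two should have the lower barrier? The forecaster reasoned that the cyano group would rotate inward on the E-alkene path and outward on the Z-alkene path. It reasoned that a cyano group would act as an acceptor, and that an inward one could overlap with the filled orbital of the breaking bond. The forecaster expected that an outward cyano group would gain nothing from that orbital. It thought that outward rotation would also drive the cyano group toward the trimethylsilyl group, while inward rotation, which it mistakenly took to be toward the hydrogen on C2 rather than toward the carbonyl carbon C5, should cost little. The forecaster expected that the E-alkene path would have the lower barrier. It judged that a cyano group would be a weak inward director, and it guessed a figure for the gap from that.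

Unless something else is named, an energy here is an electronic energy at ωB97M-V/def2-TZVP on geometries from B3LYP-D3(BJ)/def2-SVP in the gas phase, and a barrier is counted from the minimum at the reactant end of the path. On the order of the two barriers, the blind forecast that the E-alkene path would have the lower barrier does not hold: the barrier in electronic energy above the minimum at the reactant end of the path at ωB97M-V/def2-TZVP//B3LYP-D3(BJ)/def2-SVP in the gas phase on the Z-alkene path, 22.1 kcal/mol, is lower than that on the E-alkene path, 26.1 kcal/mol. The blind forecast of 1.5 kcal/mol for the gap by which the E-alkene path would lie below the other, both barriers taken in electronic energy above the minimum at the reactant end of the path at ωB97M-V/def2-TZVP//B3LYP-D3(BJ)/def2-SVP in the gas phase, came out 5.5 kcal/mol too large.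

Set side by side, the barrier in electronic energy above the minimum at the reactant end of the path at ωB97M-V/def2-TZVP//B3LYP-D3(BJ)/def2-SVP in the gas phase of the Z-alkene path lies 4.0 kcal/mol below that of the E-alkene path. The Z-alkene path is favoured over the E-alkene path, of the paths computed.

The next question concerns the breaking bond. The bond orders are of Wiberg's kind, in the IAO basis, at B3LYP-D3(BJ)/def2-SVP. How far has C5-C1 come at each transition state? C5-C1 has made 61% of its change in bond order at the E-alkene transition state, and the E-alkene transition state is late. C5-C1 has made 57% of its change in bond order at the Z-alkene transition state, and the Z-alkene transition state is central. The share of its change in bond order that C5-C1 has made at the E-alkene transition state, 61%, and that at the Z-alkene transition state, 57%, are about the same.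

How do the two ends of each path compare in energy? The reaction energy in electronic energy between the minima at the two ends of the path at ωB97M-V/def2-TZVP//B3LYP-D3(BJ)/def2-SVP in the gas phase on the E-alkene path, -4.6 kcal/mol, and that on the Z-alkene path, -4.1 kcal/mol, are about the same.

What remains is the second pair of barriers in the calculation. The E-alkene path has a 23.0 kcal/mol barrier in electronic energy above the minimum at the reactant end of the path at B3LYP-D3(BJ)/def2-SVP in the gas phase on the E-alkene path. The Z-alkene path has a 17.9 kcal/mol barrier in electronic energy above the minimum at the reactant end of the path at B3LYP-D3(BJ)/def2-SVP in the gas phase on the Z-alkene path.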